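In the step `C=[CH:3][NH:8][C:1](N)=[O:2]>>[H]/[N:8]=[C:1](\N)[O:2][CH:3]=C`, the urea nitrogen N8 carries a vinyl group and one hydrogen, and the neighbouring carbonyl carbon C1 carries O2 and an unsubstituted amino group. The class of this step gathers steps that start from one molecule, drawn from two public data sets and recomputed alike, in each of which, as here, a carbon-oxygen bond forms, a carbon-nitrogen bond breaks, a carbon-nitrogen single bond becomes a double bond and a carbon-oxygen double bond becomes a single bond. The class takes in which changing bonds share an atom and leaves out all else in a structure; in size the members go up to 10 non-hydrogen atoms. The vinyl group is attached to N8 through C3, its inner carbon, which bears one hydrogen and is double-bonded to a terminal methylene carbon. O2 is a carbonyl oxygen with no second bonding partner in the reactant. O2 and N8 both sit on C1, which places O2 and C3 at the two ends of the chain O2, C1, N8, C3. C3-O2 forms and C3-N8 breaks, and the vinyl group passes from nitrogen to oxygen. C1-N8 rises to a double bond, and C1-O2 drops to a single bond. At the saddle point, C1, O2, C3 and N8 form a ring of four atoms. The product is an isourea: O2 now bears the vinyl group as an enol-type ether oxygen bonded to C1, and N8 is an imine nitrogen with one hydrogen. Counted from the minimum at the reactant end of the path: electronic energies, gas phase, geometries from B3LYP-D3(BJ)/def2-SVP throughout. From B3LYP/def2-SVP to B3LYP-D3(BJ)/def2-SVP this step's barrier goes from 68.6 kcal/mol to 69.2 kcal/mol: by +0.6 kcal/mol. In its class, 122 steps computed alike, the same change comes to +0.3 kcal/mol in the median and to between -0.5 kcal/mol and +1.0 kcal/mol in eight of ten: this step lies inside that span. In the median the class hardly moves, by +0.3 kcal/mol: what matters is the allowance; for a next step of this class computed alike, add the class's median to its barrier at B3LYP/def2-SVP and allow 0.8 kcal/mol either way for the barrier at B3LYP-D3(BJ)/def2-SVP: in the class itself that held for eight of ten or more of the steps. Taken as it is, this step's barrier at B3LYP/def2-SVP misses the one at B3LYP-D3(BJ)/def2-SVP by 0.6 kcal/mol; the sum with the median, 68.9 kcal/mol, is 0.3 kcal/mol off, within the allowance. The 122 steps counted include this step.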